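In `C[Se@:5](=[O:7])[CH2:2][CH2:9]C1CC1>>C[Se:5][OH:7].C1CC1[CH:9]=[CH2:2]`, H9-O7 forms. H9-C9 breaks, and C2-Se5 breaks. As drawn, from left to right, this step is a selenoxide syn elimination. The reactant `C[Se@:5](=[O:7])[CH2:2][CH2:9]C1CC1` is a selenoxide. Its selenium, Se5, carries a methyl group, O7 and the methylene carbon C2, and it is drawn with a fixed configuration. C2 is joined to C9, a carbon with two hydrogens, one of them H9, and a cyclopropyl ring of three carbons. H9 passes from C9 to O7. The selenium-oxygen bond, drawn double in the reactant, is drawn single on the product side. One product, `C[Se:5][OH:7]`, has Se5 bonded to the methyl group and to O7, and O7 bears the former H9 as a hydroxyl group. The other product, `[CH2:2]=[CH:9]C1CC1`, is vinylcyclopropane. C9-C2 rises to a double bond, with C2 as the methylene end and C9 bearing the ring and one hydrogen. Electronic energies in the gas phase are used throughout; only the level of the energy changes: the geometries are those of B3LYP-D3(BJ)/def2-SVP; by reaction energy is meant the difference between the separate, relaxed molecules of the two sides. For this step the calculation gives a reaction energy of 3.1 kcal/mol at M06-2X/def2-TZVP and of 3.7 kcal/mol at ωB97M-V/def2-TZVP; that is a shift of +0.6 kcal/mol. Over 99 counted steps of this class, shifts run from +0.6 kcal/mol to +1.4 kcal/mol in eight cases of ten, with a median of +1.0 kcal/mol; among those counted, this step lies at the lower end of that span. As to a further step of the class, the estimate of the reaction energy at ωB97M-V/def2-TZVP is the value at M06-2X/def2-TZVP plus 1.0 kcal/mol; the margin is 0.4 kcal/mol, as far as that span reaches from the median; the margin is on the shift between the two levels alone, not on how accurate either level is. For this step the rule yields 3.1 kcal/mol plus 1.0 kcal/mol, that is 4.1 kcal/mol, against 3.7 kcal/mol at ωB97M-V/def2-TZVP, 0.4 kcal/mol away, inside the margin.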